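Let us begin with what the forecaster could see and what it could not. It has the drawn structures, the bonds that change, the level and the medium in front of it; it has no number from the calculation. So we put the step on the board as drawn: `CC[S@@:9]([CH2:5][CH3:8])=[N:1]S(=O)(=O)C(F)F>>[CH2:8]=[CH2:5].CC[S:9][NH:1]S(=O)(=O)C(F)F`.

The step drawn here, read from left to right, is a syn elimination of a sulfilimine over five centres, the nitrogen taking the beta hydrogen, giving an alkene and a sulfenamide.

Now we read the drawing slowly. S9 carries two ethyl groups and a double bond to N1, and N1 carries a sulfonyl group that bears a difluoromethyl group. Walking along one ethyl group, we meet C5 on S9, then C8, then H8 on C8. H8-N1 forms, H8-C8 breaks, C5-S9 breaks, S9-N1 drops to a single bond, and C8-C5 rises to a double bond. The other ethyl group stays on S9.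

What does somebody with only this much reason toward? The forecaster reasoned that H8-C8 was an ordinary alkyl bond with no activation. It argued that the weak, polarised link between sulfur and nitrogen would make N1 nucleophilic enough to take the proton. It expected C5-S9 to loosen readily. The forecaster judged that the sulfonyl group would make N1 a poorer proton acceptor, and that the same group would stabilise the product. The forecaster inferred a single figure for the barrier from these opposing pulls. For the geometry, the forecaster pictured H8 midway between C8 and N1, and it assumed equal lengths for the two bonds to that hydrogen. The forecaster argued that bond breaking and bond forming would be balanced, and that the transition state would lie centrally along the path.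

Now we turn to the calculation, where the saddle point has a single imaginary frequency of 888i cm-1. What moves in that mode? Of the stretching of the three forming and breaking bonds in the imaginary mode, H8-N1 makes up 54%. The carbon side of the hydrogen comes next: of the stretching of the three forming and breaking bonds in the imaginary mode, H8-C8 makes up 45%. That leaves the sulfur side of the ethyl group, and of the stretching of the three forming and breaking bonds in the imaginary mode, C5-S9 makes up 1%.

Then the distances, taking the hydrogen from its carbon. We begin with H8-C8 measuring 1.10 Å at the reactant end of the path and come to H8-C8 measuring 1.30 Å at the transition state. The forecast of 1.35 Å for H8-C8 turned out 0.05 Å too long, which counts as a hit. On the nitrogen side we look back from H8-N1 measuring 1.03 Å at the product end of the path to H8-N1 measuring 1.41 Å at the transition state. The forecast of 1.35 Å for H8-N1 turned out 0.06 Å too short, which counts as a hit. At the sulfur, the optimised structures give C5-S9 measuring 1.84 Å at the reactant end of the path and then C5-S9 measuring 2.44 Å at the transition state.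

Distances are one measure, and we want a second one, so we need a definition: by bond order is meant the Wiberg bond order in the IAO basis, by charge the IAO charge, at B3LYP-D3(BJ)/def2-SVP. The two bonds to the hydrogen come with an H8-C8 bond order of 0.51 at the transition state and an H8-N1 bond order of 0.37. Next we set the bond to the hydrogen beside the bond to sulfur: the bond order of H8-C8 at the transition state, 0.51, is larger than that of C5-S9, 0.42. The carbon-carbon bond comes with a C8-C5 bond order of 1.39 at the transition state.

What of the charges at the two ends of the bond to sulfur? S9 goes from a charge of 0.87 e on S9 at the reactant end of the path to a charge of 0.49 e on S9 at the transition state. Its carbon partner goes from a charge of -0.34 e on C5 at the reactant end of the path to a charge of -0.21 e on C5 at the transition state.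

How far has each bond come? H8-N1 has made 43% of its change in bond order, and H8-C8 has made 46% of its change in bond order. For the sulfur side, C5-S9 has made 54% of its change in bond order. H8-C8 and H8-N1 are about equally far along at the transition state, and along the path H8-C8 and H8-N1 change together. Along the path the bonds change in one stage. The three forming and breaking bonds have made 48% of their change in bond order on average at the transition state. The blind forecast that the transition state would be central holds: the transition state is central.

That leaves the energies, and first we fix the terms: here the level is ωB97M-V/def2-TZVP//B3LYP-D3(BJ)/def2-SVP in the gas phase, energies are told in electronic energy and a barrier is measured from the reactant at its lowest located minimum, save where something else is named. The step as a whole carries a reaction energy of 10.1 kcal/mol in electronic energy between the separate, relaxed molecules of the two sides at ωB97M-V/def2-TZVP//B3LYP-D3(BJ)/def2-SVP in the gas phase. And how high is the pass? The barrier in electronic energy above the reactant at its lowest located minimum in the gas phase, always with the saddle point and the minima on both sides as optimised at B3LYP-D3(BJ)/def2-SVP, comes to 23.8 kcal/mol at B3LYP-D3(BJ)/def2-SVP, 27.4 kcal/mol at B3LYP-D3(BJ)/6-31G(d), 29.8 kcal/mol at B3LYP-D3(BJ)/def2-TZVP, 30.2 kcal/mol at ωB97X-D/6-311+G(d,p) and 35.8 kcal/mol at ωB97M-V/def2-TZVP. The blind forecast of 27.0 kcal/mol for the barrier in electronic energy above the reactant at its lowest located minimum at ωB97M-V/def2-TZVP//B3LYP-D3(BJ)/def2-SVP in the gas phase turned out 8.8 kcal/mol too low.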